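The ring in which the bonds change holds six atoms at the saddle point of the step `CO/[CH:8]=[CH:1]/[CH:3]=[CH2:2].O=C(C1CC1)[CH:4]=[CH2:5]>>CO[C@@H:8]1[CH:1]=[CH:3][CH2:2][C@H:4](C(=O)C2CC2)[CH2:5]1`: C2, C3, C1, C8, C5 and C4. The step drawn here, read from left to right, is a Diels-Alder reaction. In `[CH2:2]=[CH:3]/[CH:1]=[CH:8]/OC`, C8 carries the methoxy group and is double-bonded to C1, C1 is joined to C3, and C3 is double-bonded to the methylene end C2. In `[CH2:5]=[CH:4]C(=O)C1CC1`, C4 carries the carbonyl group with its cyclopropane ring and is double-bonded to the methylene end C5. Two bonds form, C2-C4 and C8-C5. C1-C8, C2-C3 and C4-C5 each drop to a single bond, and C3-C1 rises to a double bond. The drawn product is a six-membered ring in which C5 links C4 and C8. The saddle point is endo, with the carbonyl group s-cis to the reacting C4-C5 double bond. It and the minima on both sides were optimised at B3LYP-D3(BJ)/def2-SVP in the gas phase. How high does the saddle point stand above the separated molecules, how much energy separates the two sides of the step, and how far do these two numbers differ from level to level?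

Unless the sentence names something else, read every energy as electronic energy at B3LYP-D3(BJ)/def2-SVP in the gas phase and every barrier as measured from the separated molecules. The optimised structures give the step a barrier of 10.8 kcal/mol above the separated molecules, in electronic energy at B3LYP-D3(BJ)/def2-SVP in the gas phase. For the two sides of the step, the calculation has a -38.9 kcal/mol reaction energy between the separate, relaxed molecules of the two sides, in electronic energy at B3LYP-D3(BJ)/def2-SVP in the gas phase.

Three other levels remain, each a single point on those geometries. Two keep the basis set of the optimisation, and the third has its own. The one taken next gives the step a barrier of 22.0 kcal/mol above the separated molecules, in electronic energy at B3LYP/def2-SVP//B3LYP-D3(BJ)/def2-SVP in the gas phase. Its figure for the two sides is a -30.9 kcal/mol reaction energy between the separate, relaxed molecules of the two sides, in electronic energy at B3LYP/def2-SVP//B3LYP-D3(BJ)/def2-SVP in the gas phase. From B3LYP-D3(BJ)/def2-SVP to B3LYP/def2-SVP//B3LYP-D3(BJ)/def2-SVP the barrier, counted from the separated molecules, rises by 11.2 kcal/mol; both barriers are in electronic energy in the gas phase. The second single point assigns the step a barrier of 8.6 kcal/mol above the separated molecules, in electronic energy at PBE0-D3(BJ)/def2-SVP//B3LYP-D3(BJ)/def2-SVP in the gas phase. For the two sides it yields a -48.6 kcal/mol reaction energy between the separate, relaxed molecules of the two sides, in electronic energy at PBE0-D3(BJ)/def2-SVP//B3LYP-D3(BJ)/def2-SVP in the gas phase. From B3LYP-D3(BJ)/def2-SVP to PBE0-D3(BJ)/def2-SVP//B3LYP-D3(BJ)/def2-SVP the barrier, counted from the separated molecules, falls by 2.2 kcal/mol; both barriers are in electronic energy in the gas phase. The third single point, with its own basis set, gives the step a barrier of 15.8 kcal/mol above the separated molecules, in electronic energy at M06-2X/def2-TZVP//B3LYP-D3(BJ)/def2-SVP in the gas phase. Across the two sides it has a -39.5 kcal/mol reaction energy between the separate, relaxed molecules of the two sides, in electronic energy at M06-2X/def2-TZVP//B3LYP-D3(BJ)/def2-SVP in the gas phase. From B3LYP-D3(BJ)/def2-SVP to M06-2X/def2-TZVP//B3LYP-D3(BJ)/def2-SVP the barrier, counted from the separated molecules, rises by 5.0 kcal/mol; both barriers are in electronic energy in the gas phase.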